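Start with the reacting atoms of the three-nitrogen chain in `C/[N:4]=[N+:9](\C)[N-:1]C(=O)C(F)(F)F`: N4 bears a methyl group, the central N9 bears another methyl group and a formal plus charge, and N1 bears a trifluoroacetyl group and a formal minus charge. In the alkene `C/[CH:6]=[CH:5]/[N+](=O)[O-]`, C6 bears a methyl group and C5 bears a nitro group.

What does the drawing ask of these atoms? The step is drawn as `C/[N:4]=[N+:9](\C)[N-:1]C(=O)C(F)(F)F.C/[CH:6]=[CH:5]/[N+](=O)[O-]>>C[N:4]1[N:9](C)[N:1](C(=O)C(F)(F)F)[C@@H:6](C)[C@@H:5]1[N+](=O)[O-]`. The step drawn here, read from left to right, is a 1,3-dipolar cycloaddition of an azimine to an alkene. Two bonds form, N4-C5 and N1-C6. N4-N9 drops to a single bond, and C5-C6 drops to a single bond. The product carries a five-membered ring of three nitrogens and two carbons. The transition state on this path is exo.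

How high should the barrier be? The forecaster reasoned that the trifluoroacetyl group on N1 would damp the reactivity of the three-nitrogen unit. It expected the nitro group to activate the alkene strongly. The frontier orbital gap should be small.

How much energy should the step release? The forecaster reasoned that trading two pi bonds for two sigma bonds should release plenty of energy. It expected the three adjacent nitrogen lone pairs in the product ring to take part of that back. Losing the stabilisation of the three-nitrogen unit and the conjugation of the nitro-bearing alkene should cut the release further.

Now the saddle point itself. Energies are given in electronic energy at ωB97M-V/def2-TZVP//B3LYP-D3(BJ)/def2-SVP in the gas phase, unless something else is named, and a barrier is counted from the separated molecules. The calculation gives an 8.5 kcal/mol barrier in electronic energy above the separated molecules at ωB97M-V/def2-TZVP//B3LYP-D3(BJ)/def2-SVP in the gas phase. The blind forecast of 19.0 kcal/mol for the barrier in electronic energy above the separated molecules at ωB97M-V/def2-TZVP//B3LYP-D3(BJ)/def2-SVP in the gas phase lies 10.5 kcal/mol over the calculated value.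

What do the motions of the nuclei contribute? With zero-point energy counted, the calculation arrives at a 9.8 kcal/mol barrier in electronic energy with zero-point energy above the separated molecules at ωB97M-V/def2-TZVP//B3LYP-D3(BJ)/def2-SVP in the gas phase. The next quantity is the heat taken up at constant pressure on reaching the saddle point, once the motions of the nuclei are counted. For this step it comes out as a 9.1 kcal/mol barrier in enthalpy above the separated molecules at ωB97M-V/def2-TZVP//B3LYP-D3(BJ)/def2-SVP in the gas phase.

What does free energy make of the same saddle point? The harmonic treatment brings a 24.2 kcal/mol barrier in free energy (harmonic, 1 atm) above the separated molecules at ωB97M-V/def2-TZVP//B3LYP-D3(BJ)/def2-SVP in the gas phase. Treating the low modes after Grimme brings a 24.5 kcal/mol barrier in free energy (low modes after Grimme, 1 atm) above the separated molecules at ωB97M-V/def2-TZVP//B3LYP-D3(BJ)/def2-SVP in the gas phase.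

Does the standard state matter? Changing it leads to a 22.3 kcal/mol barrier in free energy (harmonic, 1 M) above the separated molecules at ωB97M-V/def2-TZVP//B3LYP-D3(BJ)/def2-SVP in the gas phase. Its counterpart for the low modes is a 22.6 kcal/mol barrier in free energy (low modes after Grimme, 1 M) above the separated molecules at ωB97M-V/def2-TZVP//B3LYP-D3(BJ)/def2-SVP in the gas phase.

Where does the step lead? The step shows a reaction energy in electronic energy between the minima at the two ends of the path at B3LYP-D3(BJ)/def2-SVP in the gas phase that comes to -25.6 kcal/mol. It also shows a reaction energy in electronic energy between the minima at the two ends of the path at ωB97M-V/def2-TZVP//B3LYP-D3(BJ)/def2-SVP in the gas phase that comes to -31.2 kcal/mol. The calculation further has a reaction energy in electronic energy between the separate, relaxed molecules of the two sides at ωB97M-V/def2-TZVP//B3LYP-D3(BJ)/def2-SVP in the gas phase that comes to -45.3 kcal/mol. On the energy of the overall step, the blind forecast of -21.0 kcal/mol for the reaction energy in electronic energy between the separate, relaxed molecules of the two sides at ωB97M-V/def2-TZVP//B3LYP-D3(BJ)/def2-SVP in the gas phase lies 24.3 kcal/mol over the calculated value.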